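In the step `OC[C:9]#[C:8][C@@H:4]1[NH:1][CH2:5]1>>OC[C:9]1=[C:8]=[CH:4][NH:1][CH2:5]1`, which bonds change, and what barrier does the step have within its class? The bond that has to be made is C9-C5, and the bond that has to be broken is C4-C5. By its class are meant the steps of two public data sets, computed anew, that share its pattern of bonds formed, broken and changed in order between the same elements.

The reactant is an aziridine, a three-membered ring of N1, C4 and C5. N1 carries one hydrogen, C5 is a methylene carbon with two hydrogens, and C4 is a stereocentre carrying one hydrogen and an alkyne chain. In that chain C8 is attached to C4 and joined by a triple bond to C9, and C9 carries a hydroxymethyl group. The hydroxymethyl group takes part in none of the bonds that change. The reacting carbons are C4, the ring carbon at the start of the chain; C5, the ring methylene; and C9, the alkyne carbon at the end of the chain, which is bonded to C8 and the hydroxymethyl group. C4-C5 breaks, and the three-membered ring is opened at that bond; C5 keeps its bond to N1. C9-C5 forms, so C5 is now attached to the alkyne end. C9-C8, a triple bond as drawn, is a double bond in the product. The new ring has five members: N1, C4, C8, C9 and C5. C8 now bears two double bonds, one to C4 and one to C9, so the ring holds an allene unit; C9 bears C5 and the hydroxymethyl group, and C4 bears one hydrogen and N1.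

The geometries come from B3LYP-D3(BJ)/def2-SVP; the barriers, electronic energies in the gas phase, count from the minimum at the reactant end of the path. This step's barrier is 70.6 kcal/mol at M06-2X/def2-TZVP and 69.2 kcal/mol at ωB97M-V/def2-TZVP: it moves by -1.4 kcal/mol. Over 32 steps of the class, computed alike, that change has a median of +1.2 kcal/mol; its middle eight tenths run from -1.4 kcal/mol to +1.7 kcal/mol: this step lies at the lower edge of that span. Add the class's median to a barrier at M06-2X/def2-TZVP: in eight of ten or more of these steps the sum lay within 2.6 kcal/mol of the barrier at ωB97M-V/def2-TZVP; on a next step of the class allow for as much. This step's own sum, 71.8 kcal/mol, misses its barrier at ωB97M-V/def2-TZVP by 2.6 kcal/mol: within the allowance; without the median added the miss is 1.4 kcal/mol; this step is one of the 32 steps counted.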